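`C[n:7]1[n:2][n:1][c:4](C2CCC2)[n:8]1`

Let us begin with what the board shows. We have a five-membered ring with a substituent on each of two of its atoms. The ring runs N7, N2, N1, C4, N8 and back to N7. A methyl group sits on N7, and a cyclobutyl group sits on C4. N8 stands between those two atoms, bonded to both, while N2 and N1 carry no group. Here is the step as we draw it: `C[n:7]1[n:2][n:1][c:4](C2CCC2)[n:8]1>>C[N-:7][N+:8]#[C:4]C1CCC1.[N:2]#[N:1]`. As drawn, from left to right, this step is a loss of dinitrogen from a 2,5-disubstituted tetrazole to a nitrile imine. Reading across the arrow, we see two ring bonds break, C4-N1 and N7-N2. N2 and N1 leave as dinitrogen, and N7, N8 and C4 remain as an open chain with a negative formal charge on N7 and a positive one on N8. C4 and N8 are joined by a triple bond in that chain.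

What should we expect from these drawings alone? The forecaster reasoned that the barrier would be set by the ring giving up its delocalization before the dinitrogen triple bond was complete. It judged the step to be uphill overall, so the transition state should be late, with both breaking bonds stretched. The forecaster argued that carbon would rehybridize toward a linear center more readily than the methyl-bearing nitrogen. It expected C4-N1 to change before N7-N2. The forecaster pictured both bonds breaking in a single motion through one transition state, with no plateau between.

Now we walk the path from the reactant end. What follows is electronic energy at B3LYP-D3(BJ)/def2-SVP in the gas phase wherever nothing else is named, with each barrier counted from the minimum at the reactant end of the path. By bond order is meant the Wiberg bond order in the IAO basis, by charge the IAO charge. Our eyes go to C4-N1 and N7-N2, the two ring bonds that break. 25% into the stretch of the path in which the bonds change, the electronic energy at B3LYP-D3(BJ)/def2-SVP in the gas phase stands at 29.5 kcal/mol above the minimum at the reactant end of the path; C4-N1 is 1.41 Å long (bond order 1.13), N7-N2 is 1.81 Å long (0.77).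

Where does the transition state lie? The transition state lies at 55% of the stretch of the path in which the bonds change. The blind forecast that the transition state would be late holds: the two breaking bonds have made 68% of their change in bond order at the transition state, on average: by that measure (under 40% early, over 60% late) it is late; where it lies on the way, in per cent of the stretch, is another measure.

Do C4-N1 and N7-N2 change one after the other? The blind forecast that C4-N1 would change before N7-N2 along the path is one that the numbers lean against: they put N7-N2 ahead early in the stretch, though not by enough on every measure for a firm call.

For the height of the saddle we have a barrier in electronic energy above the minimum at the reactant end of the path at ωB97M-V/def2-TZVP//B3LYP-D3(BJ)/def2-SVP in the gas phase that comes to 50.9 kcal/mol. The path's own barrier stands beside it as a barrier in electronic energy above the minimum at the reactant end of the path at B3LYP-D3(BJ)/def2-SVP in the gas phase that comes to 44.1 kcal/mol. The blind forecast of 42.0 kcal/mol for the barrier in electronic energy above the minimum at the reactant end of the path at B3LYP-D3(BJ)/def2-SVP in the gas phase was 2.1 kcal/mol too low.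

Past the saddle we look at C4-N1 and N7-N2 once more. 97% into the stretch of the path in which the bonds change, the electronic energy at B3LYP-D3(BJ)/def2-SVP in the gas phase stands at 31.9 kcal/mol above the minimum at the reactant end of the path; C4-N1 is 2.46 Å long (bond order 0.07), N7-N2 is 2.51 Å long (0.08). The point at 97% of that stretch is not the path's end: its energy stands 7.0 kcal/mol above the minimum at the product end of the path. The step carries a reaction energy of 24.9 kcal/mol in electronic energy between the minima at the two ends of the path at B3LYP-D3(BJ)/def2-SVP in the gas phase.

How many stages does the path have? The blind forecast that the path would run in one stage holds: the path has a single stage.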